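`CC(C)(C)[N+:5](=[CH2:7])[O-:8].CO[C:4]#[C:1]C>>CO[C:4]1=[C:1](C)[CH2:7][N:5](C(C)(C)C)[O:8]1`

`CC(C)(C)[N+:5](=[CH2:7])[O-:8].C[C:1]#[C:4]CO>>CC(C)(C)[N:5]1[CH2:7][C:1](C)=[C:4](CO)[O:8]1`

Taken from left to right as drawn, each of the two reactions is a 1,3-dipolar cycloaddition of a nitrone to an alkyne.

In the methoxy member and in the hydroxymethyl member alike, the left-hand side holds the same nitrone: N5 bears a tert-butyl group and a positive charge, is double-bonded to the methylene carbon C7 and is single-bonded to O8, which bears a negative charge. Beside it stands an alkyne with the triple bond C1-C4, and C1 bears a methyl group in both. The right-hand side of each reaction is one molecule with a five-membered ring of O8, N5, C7, C1 and C4. Two bonds are new in it: C7-C1 forms and O8-C4 forms. No bond breaks outright. C7-N5 drops to a single bond, C1-C4 is a double bond on the right-hand side, and the formal charges on N5 and O8 are gone. The one group changed is the one on C4. In the methoxy member, C4 bears a methoxy group through its oxygen atom; in the hydroxymethyl member, C4 bears a hydroxymethyl group through its methylene carbon, with the hydroxyl oxygen one atom further off. On both sides the group sits on C4, itself an atom whose bonds change.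

A difference of 1.0 kcal/mol or less is too close to call; above that, the lower reaction energy is the more negative or less positive one; one definition serves both members: right-hand side less left-hand side, taken between the separate, relaxed molecules of the two sides; the structures of reactants and products were optimised once, at B3LYP-D3(BJ)/def2-SVP, and both levels use them; the four reaction energies are electronic energies, computed for the gas phase.

The reaction energies at M06-2X/def2-TZVP are -54.7 kcal/mol (the methoxy member) and -47.4 kcal/mol (the hydroxymethyl member); the two differ by 7.3 kcal/mol, with the methoxy member the lower.

Taken at ωB97M-V/def2-TZVP, the reaction energy is -58.5 kcal/mol in the methoxy member's case and -50.3 kcal/mol in the hydroxymethyl member's: a difference of 8.2 kcal/mol, and the methoxy member lies lower.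

On paper, the hydroxymethyl member's reaction forwards and the methoxy member's backwards add up to an exchange, whose energy is the hydroxymethyl member's reaction energy less the methoxy member's.

Putting ωB97M-V/def2-TZVP in place of M06-2X/def2-TZVP shifts the methoxy member's reaction energy by -3.8 kcal/mol and the hydroxymethyl member's by -2.9 kcal/mol; that takes the difference from +7.3 kcal/mol to +8.2 kcal/mol: a change of 0.9 kcal/mol.

In this class, where 474 pairs of 451 reactions are counted, this change of level shifts a reaction energy by 2.8 kcal/mol and the difference within a pair by 0.3 kcal/mol, median sizes; in eight pairs out of ten the difference changes by at most 0.6 kcal/mol; of 319 pairs with a lower member at M06-2X/def2-TZVP, that member is still the lower at ωB97M-V/def2-TZVP in 298, the other one in none, and the call is too close in 21; this pair was itself counted for the class.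

If a further pair from the class is to be judged, the difference at M06-2X/def2-TZVP serves as the estimate at ωB97M-V/def2-TZVP, to within 0.6 kcal/mol eight times out of ten; of the 319 ranked pairs the ranking survives in 298; one reaction energy alone shifts by 2.8 kcal/mol in the median, at least double the 0.3 kcal/mol of a difference; the 0.6 kcal/mol reflects how the differences scatter, not how accurate either level is.

In this pair the difference changes by 0.9 kcal/mol, outside the rule's 0.6 kcal/mol; the ranking is the same both times: the methoxy member lies lower at M06-2X/def2-TZVP and at ωB97M-V/def2-TZVP.

How often such an estimate holds was counted on some computed cases of the class; for further cases it may hold less often.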